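What is the barrier of the step `C/[N:5]=[CH:3]/[CH:1]=[CH:8]\[O:2][C:7](=O)c1cccc(Cl)c1>>C[N:5](/[CH:3]=[CH:1]\[CH:8]=[O:2])[C:7](=O)c1cccc(Cl)c1`, and what does its transition state look like?

The forecaster could see the two structures, the bonds that change, the level and the medium, and it could see no number of the calculation. In the reactant, C7 is a carbonyl carbon that bears a chlorophenyl ring and is bonded to O2. O2 is joined to C8, C8 is double-bonded to C1, C1 is joined to C3, and C3 is double-bonded to N5, which bears a methyl group. In the product, N5 holds C7, and O2 is the aldehyde oxygen on C8. So N5-C7 forms and O2-C7 breaks. C3-C1 rises to a double bond and C8-O2 rises to a double bond, and N5-C3 drops to a single bond and C1-C8 drops to a single bond. As drawn, from left to right, this step is a 1,5-shift of an acyl group from oxygen to nitrogen.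

The forecaster reasoned that the lone pair of N5 would attack C7 and that O2-C7 would loosen as the double bonds of the chain walked over. It reasoned that the chlorophenyl ring would make C7 more electrophilic and, mistakenly, that it would make the departing oxygen a better leaving group, when in fact the ring stays on C7 and is not part of that leaving group. On that reasoning, both effects should lower the barrier. Nitrogen was expected to turn partly positive and the oxygen end partly negative. The forecaster thought that the conjugated chain would spread this charge out. The forecaster judged that an amide and a conjugated aldehyde would be considerably more stable than an enol ester and an imine. It reasoned that this driving force would pull the transition state toward the reactant side and that the reorganisation of the bonds would pull it back, so the transition state should lie central. The forecaster expected both changing bonds to be stretched at the saddle point, and it reasoned that N5-C7 would be the longer of the two.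

The calculation takes up these questions in turn, and energy comes first. Energies are given in electronic energy at ωB97M-V/def2-TZVP//B3LYP-D3(BJ)/def2-SVP in the gas phase, unless something else is named, and a barrier is counted from the reactant at its lowest located minimum. Between the two ends of the step, the calculation has a -3.5 kcal/mol reaction energy in electronic energy between the separate, relaxed molecules of the two sides at ωB97M-V/def2-TZVP//B3LYP-D3(BJ)/def2-SVP in the gas phase. The climb to the saddle point is the next question. With the saddle point and the minima on both sides kept as optimised at B3LYP-D3(BJ)/def2-SVP, the barrier in electronic energy above the reactant at its lowest located minimum in the gas phase comes to 12.1 kcal/mol at B3LYP-D3(BJ)/def2-SVP, 13.6 kcal/mol at M06-2X/6-311+G(d,p), 11.8 kcal/mol at ωB97X-D/def2-SVP, 14.5 kcal/mol at ωB97X-D/def2-TZVP and 13.7 kcal/mol at ωB97M-V/def2-TZVP. The blind forecast of 23.0 kcal/mol for the barrier in electronic energy above the reactant at its lowest located minimum at ωB97M-V/def2-TZVP//B3LYP-D3(BJ)/def2-SVP in the gas phase was 9.3 kcal/mol too high.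

Now the geometry of that saddle point, which has a single imaginary frequency of 293i cm-1. Of the stretching of the two forming and breaking bonds in the imaginary mode, N5-C7 makes up 81%. On the nitrogen side, the path finishes with an N5-C7 distance of 1.43 Å at the product end of the path, and the saddle point has an N5-C7 distance of 1.83 Å at the transition state. The forecast of 1.95 Å for N5-C7 was 0.12 Å too long, which counts as a hit. On the oxygen side, the path starts with an O2-C7 distance of 1.38 Å at the reactant end of the path, and the saddle point has an O2-C7 distance of 1.53 Å at the transition state. The forecast of 1.85 Å for O2-C7 was 0.32 Å too long.

How far have the bonds come? Charges are IAO charges and bond orders are Wiberg bond orders in the IAO basis, at B3LYP-D3(BJ)/def2-SVP. The two bonds of the drawn change show N5-C7 with a bond order of 0.47 at the transition state and O2-C7 with a bond order of 0.70. In the chain stand C3-C1 with a bond order of 1.22 and C8-O2 with a bond order of 1.24. The chain also shows N5-C3 with a bond order of 1.66 and C1-C8 with a bond order of 1.57. N5-C7 has made 44% of its change in bond order, and O2-C7 has made 28% of its change in bond order. On average the two forming and breaking bonds stand at 36% of their change in bond order. The blind forecast that the transition state would be central does not hold: the saddle point is early.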